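`[NH:6]=[NH:8].C[C:3]#[CH:1]`

H6-C1 and H8-C3 have to form, and H6-N6 and N8-H8 have to break: two hydrogen atoms leave the nitrogen pair and arrive on the carbon pair. In the same step, C1-C3 drops to a double bond and N6-N8 rises to a triple bond. The whole change is written `[NH:6]=[NH:8].C[C:3]#[CH:1]>>C[CH:3]=[CH2:1].[N:6]#[N:8]`.

One reactant is diimide, `[NH:6]=[NH:8]`. Its two nitrogen atoms, N6 and N8, are joined by a double bond, and each carries one hydrogen atom: H6 stands on N6 and H8 on N8. The molecule has four atoms. The other reactant is propyne, `C[C:3]#[CH:1]`, a chain of three carbon atoms. C1 and C3 are joined by the triple bond. C1 stands at the end of the chain and bears one hydrogen atom of its own. C3 stands in the middle of the chain and bears the methyl group, the one substituent on the triple bond.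

The products are propene, `C[CH:3]=[CH2:1]`, and dinitrogen, `[N:6]#[N:8]`. Each carbon of the pair has received one hydrogen atom from a different nitrogen atom: H6 from N6 has gone to C1, and H8 from N8 has gone to C3. In propene, C1 is a methylene end, bearing the former H6 and its original hydrogen atom. C3 bears the former H8 and keeps the methyl group, so the methyl group ends up on the inner carbon of the double bond. The three-carbon chain stays intact. N6 and N8 remain joined to each other and leave as dinitrogen, a molecule of two atoms.

For this reaction's class there is a card, counted over 43 reactions that we computed ourselves; as drawn, each is a diimide reduction of an alkyne, and each has a path that joins its two ends; all of them pair diimide in its cis form with ethyne or another terminal alkyne. At ωB97M-V/def2-TZVP//B3LYP-D3(BJ)/def2-SVP in the gas phase, all energies are electronic; a barrier counts from the separated molecules. On the card the middle eight tenths of the barriers run from 2.1 kcal/mol to 3.9 kcal/mol, around a median of 3.4 kcal/mol. With each member left out in turn, the median of the others misses its barrier by 0.6 kcal/mol on the mean and comes within two kcal/mol for 95% of them. Made without this reaction, the estimate is 3.4 kcal/mol. Its calculated barrier is 4.1 kcal/mol. That lies over the upper end of the span of the card's middle eight tenths. The estimate missed by 0.7 kcal/mol, too low; that is about as large as the card's mean error of 0.6 kcal/mol. At the saddle point, H6-C1 measures 1.67 Å to 1.75 Å in eight of ten of the card's reactions, 1.72 Å by the card's estimate and 1.68 Å in the calculation; H8-C3 measures 1.72 Å to 1.78 Å in eight of ten of the card's reactions, 1.75 Å by the card's estimate and 1.72 Å in the calculation; H6-N6 measures 1.11 Å to 1.13 Å in eight of ten of the card's reactions, 1.11 Å by the card's estimate and 1.12 Å in the calculation; N8-H8 measures 1.10 Å to 1.11 Å in eight of ten of the card's reactions, 1.11 Å by the card's estimate and 1.12 Å in the calculation. By how far its bonds have changed, this is an early transition state.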